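Look at `C[CH2:8][C:7](=O)[NH:4]C(O)O` and ask what a forecaster thinks first when shown only the drawing. The forecaster thought of a hydrogen that would have to cross a closed ring of four reacting atoms. You can read the bookkeeping off the structures yourself. H4 sits on N4, N4 is bonded to the carbonyl carbon C7, and C7 carries the methylene carbon C8. In the step, N4-H4 breaks, C8-C7 breaks, and C8-H4 forms. What comes out is `O=C=NC(O)O` and `CC`.

How did the reasoning go from there? The forecaster reasoned that a hydrogen shift across such a tight ring would be geometrically and orbitally unfavourable. It reasoned that the carbon-carbon bond would have to break with no help from a conjugated system, since C8 was thought to be an unactivated alkyl carbon (the wrong term, as C8 starts out α to the amide carbonyl, though it does leave as part of a plain ethyl group). From this the forecaster expected a barrier like that of other four-centre alkane eliminations. The forecaster argued that the carbon-carbon bond should already be largely gone before the hydrogen arrives, so the transition state should be late. For the hydrogen, the forecaster pictured a position about midway, and it expected both of its bonds to be stretched alike.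

Now the calculation, starting with geometry. Where does H4 begin? In the optimised reactant you find N4-H4 measuring 1.01 Å at the reactant end of the path. At the saddle point the same bond appears as N4-H4 measuring 1.40 Å at the transition state. The forecast of 1.40 Å for N4-H4 is exactly the calculated value and counts as a hit. What about the other side of the hydrogen? The optimised saddle point has C8-H4 measuring 1.32 Å. On that distance, the forecast of 1.40 Å for C8-H4 is 0.08 Å longer than the calculated value and counts as a hit. The carbon-carbon bond completes the ring, with C8-C7 measuring 1.90 Å. The vibration that carries the molecule over the top has a single imaginary frequency of 1651i cm-1, and C8-H4 makes up 59% of the stretching of the three forming and breaking bonds in the imaginary mode.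

How far have the bonds come? A word on definitions: the bond orders are of Wiberg's kind, in the IAO basis and the charges are IAO charges, at B3LYP-D3(BJ)/def2-SVP. With that settled, N4-H4 has covered 66% of the way to its product bond order at the transition state, while C8-H4 has covered 38% of the way to its product bond order. For the third bond, C8-C7 has covered 50% of the way to its product bond order. You can also take them as a group: on average the three forming and breaking bonds stand at 52% of their change in bond order. As for where the saddle point lies, the blind forecast that the transition state would be late does not hold: the saddle point is central.

That leaves the height of the climb. The convention comes once: what follows is electronic energy at ωB97M-V/def2-TZVP on geometries from B3LYP-D3(BJ)/def2-SVP in the gas phase wherever nothing else is named, with each barrier counted from the minimum at the reactant end of the path. The calculation then gives a barrier of 89.0 kcal/mol in electronic energy above the minimum at the reactant end of the path at ωB97M-V/def2-TZVP//B3LYP-D3(BJ)/def2-SVP in the gas phase. Set against this number, the blind forecast of 75.0 kcal/mol for the barrier in electronic energy above the minimum at the reactant end of the path at ωB97M-V/def2-TZVP//B3LYP-D3(BJ)/def2-SVP in the gas phase lies 14.0 kcal/mol under the calculated value.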